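`N[N:6]([CH:1]=O)[C:8](=O)[OH:7]`

Look at the bonds before anything else. C1-O7 forms, while N6-C1 breaks and C8-O7 breaks. Write the step out with its labels and you have `N[N:6]([CH:1]=O)[C:8](=O)[OH:7]>>O=[CH:1][OH:7].N[N:6]=[C:8]=O`.

What does the reactant `N[N:6]([CH:1]=O)[C:8](=O)[OH:7]` look like? N6 carries three things: an amino nitrogen, the formyl carbon C1, and the carboxyl carbon C8. The hydroxyl oxygen O7 is bonded to C8. What leaves? O7 goes over to C1 and takes its hydrogen along, which gives formic acid, `O=CO`. What stays? N6 and C8 remain joined, and N6-C8 rises to a double bond in `NN=C=O`.

Now trace the atoms that take part: C1, N6, C8, O7, and back to C1 through the new bond. At the saddle point the reacting atoms form a ring of four atoms. You can read all of this from the drawings. What the drawings do not tell you is a height. How high is the barrier for this exchange? And how far does the answer depend on the level at which you ask?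

You need a convention before any energy is named: barriers are counted from the minimum at the reactant end of the path; unless something else is named they are given in electronic energy, in the gas phase, at B3LYP-D3(BJ)/def2-SVP. That is also the level at which the saddle point and the minima on both sides of it were optimised. The other two levels are single points on those same structures.

Start with the geometry's own level. There the products lie at a 25.4 kcal/mol reaction energy in electronic energy between the minima at the two ends of the path at B3LYP-D3(BJ)/def2-SVP in the gas phase.

What happens with the second level in the list? For the barrier, in electronic energy in the gas phase, the change from B3LYP-D3(BJ)/def2-SVP to M06-2X/def2-TZVP//B3LYP-D3(BJ)/def2-SVP raises the barrier, counted from the minimum at the reactant end of the path, by 1.9 kcal/mol. For the two ends of the path, the single points yield a 26.4 kcal/mol reaction energy in electronic energy between the minima at the two ends of the path at M06-2X/def2-TZVP//B3LYP-D3(BJ)/def2-SVP in the gas phase.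

And the third level? Here in electronic energy in the gas phase, the change from B3LYP-D3(BJ)/def2-SVP to ωB97M-V/def2-TZVP//B3LYP-D3(BJ)/def2-SVP moves the barrier, counted from the minimum at the reactant end of the path, by 0.6 kcal/mol, which counts as about the same. Between reactant and products you find a 26.3 kcal/mol reaction energy in electronic energy between the minima at the two ends of the path at ωB97M-V/def2-TZVP//B3LYP-D3(BJ)/def2-SVP in the gas phase.

Put the three heights side by side in your notes: the barrier in electronic energy above the minimum at the reactant end of the path in the gas phase, always with the saddle point and the minima on both sides as optimised at B3LYP-D3(BJ)/def2-SVP, comes to 64.1 kcal/mol at B3LYP-D3(BJ)/def2-SVP, 66.0 kcal/mol at M06-2X/def2-TZVP and 63.4 kcal/mol at ωB97M-V/def2-TZVP.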